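`o1[cH:6][cH:2][cH:5][cH:7]1.CC(=O)[C:1](C)=[CH2:4]`

C1 of the ketone `CC(=O)[C:1](C)=[CH2:4]` carries a methyl group and an acetyl group, and its neighbour across the double bond, C4, is a methylene end. On the other side stands furan, `o1[cH:6][cH:2][cH:5][cH:7]1`, whose ring oxygen is joined to C6 and C7, with C2 and C5 completing the five-membered ring. Nothing beyond this connectivity can be trusted yet.

Which bonds have to change? Two bonds form, C6-C4 and C7-C1. C4-C1, C6-C2 and C5-C7 each drop to a single bond, and C2-C5 rises to a double bond. The whole change is written `o1[cH:6][cH:2][cH:5][cH:7]1.CC(=O)[C:1](C)=[CH2:4]>>CC(=O)[C@@:1]1(C)[C@H:7]2O[C@H:6]([CH:2]=[CH:5]2)[CH2:4]1`.

Where, then, is the fork? Both paths make the same bonds and go by different names: the exo path ends at `CC(=O)[C@:1]1(C)[CH2:4][C@H:6]2[CH:2]=[CH:5][C@@H:7]1O2`, the endo path at `CC(=O)[C@@:1]1(C)[CH2:4][C@H:6]2[CH:2]=[CH:5][C@@H:7]1O2`. The two products differ only in the configuration at C1. The transition state of each path has the reacting atoms in a ring of six atoms, and in each the acetyl carbonyl group is s-cis to the reacting double bond beside it.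

What has to be known is which way the two barriers lie, and how far apart. The drawings alone cannot settle that, but a forecast can be tried from them. The forecaster mistakenly argued that the acetyl oxygen would face the lone pairs of the furan oxygen on the endo path, where the acetyl group in fact lies under the diene carbons, away from the furan oxygen. The forecaster reasoned that this contact would be repulsive. In the same mistaken picture, the methyl group of the acetyl would also come close to C7 and the ring oxygen on that path. The forecaster wrongly held that the exo path would have to place the methyl group on C1 near the oxygen bridge, where in fact the endo path puts it, and thought that this would cost energy as well. The forecaster judged that the supposed endo contacts would outweigh that cost. The forecaster expected that the exo path would have the lower barrier, and it guessed a definite size for the gap.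

Barriers are counted from the separated molecules; unless something else is named they are given in electronic energy, in the gas phase, at ωB97M-V/def2-TZVP//B3LYP-D3(BJ)/def2-SVP. First the direction: the blind forecast that the exo path would have the lower barrier does not hold: the barrier in electronic energy above the separated molecules at ωB97M-V/def2-TZVP//B3LYP-D3(BJ)/def2-SVP in the gas phase on the exo path, 22.1 kcal/mol, is higher than that on the endo path, 21.0 kcal/mol. The blind forecast of 1.2 kcal/mol for the gap by which the exo path would lie below the other, both barriers taken in electronic energy above the separated molecules at ωB97M-V/def2-TZVP//B3LYP-D3(BJ)/def2-SVP in the gas phase, came out 2.3 kcal/mol too large.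

With both barriers on the table, what does the comparison come to? The endo path is favoured over the exo path, of the paths computed. In figures, the barrier in electronic energy above the separated molecules at ωB97M-V/def2-TZVP//B3LYP-D3(BJ)/def2-SVP in the gas phase of the endo path lies 1.1 kcal/mol below that of the exo path.

Does the gap already lie in the products? Where the two paths end is the next thing to check: the reaction energy in electronic energy between the separate, relaxed molecules of the two sides at ωB97M-V/def2-TZVP//B3LYP-D3(BJ)/def2-SVP in the gas phase on the exo path, -10.2 kcal/mol, and that on the endo path, -10.9 kcal/mol, are about the same.

That leaves the transition states themselves, and the terms for describing them need fixing: charges are IAO charges and bond orders are Wiberg bond orders in the IAO basis, at B3LYP-D3(BJ)/def2-SVP. Where on the path do these structures stand? The transition state is central in both paths. Do the two new bonds keep pace with each other in each structure? At the exo transition state, C6-C4 is further along than C7-C1, and C6-C4 is further along than C7-C1 at the endo transition state. A sceptic would next ask whether the two paths part in the progress of those bonds or in the charges on the four carbons that join. The two paths are about the same in the share of its change in bond order that C6-C4 has made, the share of its change in bond order that C7-C1 has made, the charge on C6, the charge on C7, the charge on C4 and the charge on C1, all at the transition state.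

One check remains, on the method behind the geometries: the barrier in electronic energy above the separated molecules at B3LYP-D3(BJ)/def2-SVP in the gas phase on the endo path, 15.6 kcal/mol, is lower than that on the exo path, 17.5 kcal/mol.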